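The bonds to be made and broken go by the atom labels of the reaction `CC(=O)c1ccc([C-:9]([CH:5]=[CH2:8])[N+:2]#[C:6]C)cc1>>CC(=O)c1ccc([C:9]2=[CH:5][CH2:8][C:6](C)=[N:2]2)cc1`. As drawn, from left to right, this step is a 1,5-electrocyclisation of a C-vinyl nitrile ylide. The reactant carries its reacting atoms in an open chain, C8, C5, C9, N2, C6, with a formal negative charge on C9 and a formal positive charge on N2. At one end of that chain stands C8, a methylene end with two hydrogens, double-bonded to C5, which bears one hydrogen. At the other end stands C6, triple-bonded to N2 and bearing a methyl group. Between them, C9 bears a phenyl ring with an acetyl group in the para position. The product is a neutral molecule with no formal charges, built on a five-membered ring that holds one nitrogen atom. One bond forms, C6-C8, and it joins the two ends of the chain; no bond breaks. C5-C8 drops to a single bond, which leaves C8 as a ring methylene between C5 and C6. C9-C5 rises to a double bond. C6-N2, a triple bond in the reactant, is a double bond in the product. In the product ring, N2 is bonded to C6 and C9, the two carbons that bear the methyl group and the phenyl ring, and C8 is the one ring atom outside a double bond. Electronic energies in the gas phase are used throughout; only the level of the energy changes: the geometries are those of B3LYP-D3(BJ)/def2-SVP; each reaction energy is taken between the reactant and the product, each at its lowest located minimum. At B3LYP-D3(BJ)/def2-SVP this step's reaction energy is -42.4 kcal/mol; at ωB97M-V/def2-TZVP it is -52.0 kcal/mol: the reaction energy shifts by -9.6 kcal/mol. Over 99 counted steps of this class, the same change of level shifts the reaction energy by -8.9 kcal/mol in the median, by -9.8 kcal/mol to -7.5 kcal/mol in eight of ten; this step, one of those counted, lies inside that span. Given a further step of the class, the estimate of the reaction energy at ωB97M-V/def2-TZVP is the value at B3LYP-D3(BJ)/def2-SVP less 8.9 kcal/mol, usually to within 1.4 kcal/mol, as far as that span reaches from the median; that margin is on the change of level alone. This step by the rule: -42.4 kcal/mol less 8.9 kcal/mol comes to -51.3 kcal/mol, where ωB97M-V/def2-TZVP gives -52.0 kcal/mol, a gap of 0.7 kcal/mol, inside the margin.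

How often such an estimate holds was counted on some computed cases of the class; for further cases it may hold less often.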